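Bonds to make and break, starting from the diene `FC(F)(F)[C:2]([CH:9]=[CH2:5])=[CH2:6]` and the imine `C/[N:7]=[CH:3]/C1OCCO1`: C3 and N7 each need a new bond to one end of the diene, C5 or C6, and C3-N7 drops to a single bond. Inside the diene, C2-C9 rises to a double bond, while C5-C9 and C2-C6 drop to single bonds. As drawn, nothing breaks outright.

The fork lies in how the ends pair up. In `FC(F)(F)[C:2]([CH:9]=[CH2:5])=[CH2:6].C/[N:7]=[CH:3]/C1OCCO1>>C[N:7]1[CH2:6][C:2](C(F)(F)F)=[CH:9][CH2:5][C@H:3]1C1OCCO1` the new bonds are C5-C3 and C6-N7, and that pairing goes by the name para. In `FC(F)(F)[C:2]([CH:9]=[CH2:5])=[CH2:6].C/[N:7]=[CH:3]/C1OCCO1>>C[N:7]1[CH2:5][CH:9]=[C:2](C(F)(F)F)[CH2:6][C@@H:3]1C1OCCO1` they are C6-C3 and C5-N7, the meta pairing. Each pairing comes in an endo and an exo form with its bond list unchanged, giving four paths: endo para, endo meta, exo para, exo meta. At every transition state the reacting atoms form a ring of six atoms.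

One convention for later: by bond order is meant the Wiberg bond order in the IAO basis, by charge the IAO charge, at B3LYP-D3(BJ)/def2-SVP.

Open questions. How long are the two new bonds at each transition state? Which barrier goes with which path? Where do the transition states differ?

Walking through the transition states, the computed geometry has C5-C3 at 2.22 Å and C6-N7 at 2.09 Å at the transition state of the endo para path. Swapping the ends of the diene gives C6-C3 at 2.17 Å and C5-N7 at 2.14 Å at the transition state of the endo meta path. The exo forms come with C5-C3 at 2.41 Å and C6-N7 at 1.96 Å at the transition state of the exo para path and C6-C3 at 2.31 Å and C5-N7 at 2.02 Å at the transition state of the exo meta path.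

Now the energy side: energies are given in electronic energy at ωB97M-V/def2-TZVP//B3LYP-D3(BJ)/def2-SVP in the gas phase and a barrier is counted from the separated molecules, unless something else is named. Lining up the four paths, in rising order of the barrier in electronic energy above the separated molecules at ωB97M-V/def2-TZVP//B3LYP-D3(BJ)/def2-SVP in the gas phase: the exo para path, 17.0 kcal/mol; the exo meta path, 19.0 kcal/mol; the endo para path, 21.7 kcal/mol; the endo meta path, 23.6 kcal/mol. For the two exo forms, the exo para path is favoured over the exo meta path, of the paths computed. Put as a gap, the barrier in electronic energy above the separated molecules at ωB97M-V/def2-TZVP//B3LYP-D3(BJ)/def2-SVP in the gas phase of the exo para path lies 2.0 kcal/mol below that of the exo meta path. On the product side of the paths, in rising order of the reaction energy in electronic energy between the separate, relaxed molecules of the two sides at ωB97M-V/def2-TZVP//B3LYP-D3(BJ)/def2-SVP in the gas phase: the endo meta path, -39.4 kcal/mol, and the exo meta path, -39.4 kcal/mol, and the endo para path, -39.1 kcal/mol, and the exo para path, -39.1 kcal/mol, about the same.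

What sets the transition states apart? On position along the path, the transition state is early in all four paths. On the endo side, how do the two new bonds compare? C6-N7 and C5-C3 are about equally far along at the transition state of the endo para path, and C6-C3 and C5-N7 are about equally far along at the transition state of the endo meta path.

Next, charge at the reacting atoms. For the diene end that meets C3, the calculation has C5 with a charge of -0.30 e at the transition state of the endo para path and C6 with a charge of -0.29 e at the transition state of the endo meta path. In the exo forms that end shows C5 with a charge of -0.32 e at the transition state of the exo para path and C6 with a charge of -0.31 e at the transition state of the exo meta path.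

Now the nitrogen, in all four paths. In rising order of the charge on N7 at the transition state: the endo meta path, -0.28 e, and the endo para path, -0.27 e, about the same; the exo meta path, -0.24 e, and the exo para path, -0.22 e, about the same.

Does the charge on N7 at the transition state go along with the barrier?

Among the four paths, in every pair that differs in both, the lower barrier in electronic energy above the separated molecules at ωB97M-V/def2-TZVP//B3LYP-D3(BJ)/def2-SVP in the gas phase goes with the less negative charge on N7 at the transition state; in two further pairs the barrier differs though that charge does not.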